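In `Clc1ccc([C:3]#[N+:1][S-:5])cc1` the reacting chain is three atoms long: C3, N1 and S5. C3 carries a para-chlorophenyl ring and is joined to N1 by a triple bond as drawn. N1 has a formal positive charge. S5, at the other end of the chain, has a formal negative charge and bears no further group. The partner, `Br[C:2]#[CH:9]`, is a terminal alkyne: C2 bears the bromine, C9 bears a hydrogen, and a triple bond joins the two.

The two ends of the chain must each bond to one alkyne carbon, and this can be done in two ways. In the path named substituted carbon at sulfur, `Clc1ccc([C:3]#[N+:1][S-:5])cc1.Br[C:2]#[CH:9]>>Clc1ccc(-[c:3]2[n:1][s:5][c:2](Br)[cH:9]2)cc1`, C3-C9 forms and S5-C2 forms. This gives `Clc1ccc(-c2cc(Br)sn2)cc1`, with the bromine on the ring carbon beside sulfur. In the path named substituted carbon at carbon, `Clc1ccc([C:3]#[N+:1][S-:5])cc1.Br[C:2]#[CH:9]>>Clc1ccc(-[c:3]2[n:1][s:5][cH:9][c:2]2Br)cc1`, C3-C2 forms and S5-C9 forms. This gives `Clc1ccc(-[c:3]2[n:1][s:5][cH:9][c:2]2Br)cc1`, with the bromine on the ring carbon beside C3. Each product holds a five-membered ring of one sulfur, one nitrogen and three carbons.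

The forecaster reasoned that bromine would pull density from C2 by induction and give some back by conjugation. The forecaster expected the polarization of the triple bond to be weak, and it judged that neither alkyne carbon would stand out as the partner for sulfur. The forecaster thought that the size of the groups would then decide. With the substituted carbon at carbon, the bromine would sit directly beside C3 and its chlorophenyl ring, and the forecaster expected the two groups to press on each other already in the transition structure. With the substituted carbon at sulfur, the bromine would stand beside a large, soft atom with no substituent, and the forecaster reasoned that this atom would tolerate a neighbouring halogen well. The forecaster expected that the substituted carbon at sulfur path would have the lower barrier.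

The level is ωB97M-V/def2-TZVP//B3LYP-D3(BJ)/def2-SVP in the gas phase and the energies are given in electronic energy, unless something else is named; a barrier is counted from the separated molecules. On the two barriers, the blind forecast that the substituted carbon at sulfur path would have the lower barrier does not hold: the barrier in electronic energy above the separated molecules at ωB97M-V/def2-TZVP//B3LYP-D3(BJ)/def2-SVP in the gas phase on the substituted carbon at sulfur path, 11.9 kcal/mol, and that on the substituted carbon at carbon path, 11.0 kcal/mol, are about the same.

Each transition state can now be read through the two bonds that form on its path. The bond orders are of Wiberg's kind, in the IAO basis, at B3LYP-D3(BJ)/def2-SVP. Take the path that joins C3 to C9 and S5 to C2: C3-C9 stands at 18% of its change in bond order at the transition state of the substituted carbon at sulfur path, and S5-C2 stands at 18% of its change in bond order. For the same structure, the two forming bonds have made 18% of their change in bond order on average. At the transition state of the substituted carbon at sulfur path, C3-C9 and S5-C2 are about equally far along, and this structure shows a synchronicity of 1.00 at the transition state of the substituted carbon at sulfur path.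

The other path joins C3 to C2 and S5 to C9. Here C3-C2 stands at 17% of its change in bond order at the transition state of the substituted carbon at carbon path, and S5-C9 stands at 20% of its change in bond order. Over the pair, the two forming bonds have made 18% of their change in bond order on average. S5-C9 and C3-C2 are about equally far along at the transition state of the substituted carbon at carbon path, and this structure shows a synchronicity of 0.90 at the transition state of the substituted carbon at carbon path.

The distance between the two barriers is the next question. The barrier in electronic energy above the separated molecules at ωB97M-V/def2-TZVP//B3LYP-D3(BJ)/def2-SVP in the gas phase of the substituted carbon at carbon path and that of the substituted carbon at sulfur path lie 0.9 kcal/mol apart, which counts as about the same. As for a choice between the paths, the substituted carbon at carbon path and the substituted carbon at sulfur path lie too close to name a winner.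

What remains is to set the two saddle points side by side, one question at a time. The opening question is how much of the bond change has taken place on each path. The mean share of their change in bond order that the two forming bonds have made at the transition state of the substituted carbon at sulfur path, 18%, and that at the transition state of the substituted carbon at carbon path, 18%, are about the same. On the position along the path, the transition state is early in both paths. The next measure is the balance between the forming bonds: the synchronicity at the transition state of the substituted carbon at sulfur path, 1.00, is larger than that at the transition state of the substituted carbon at carbon path, 0.90.

Each path ends in a different bromine-bearing ring, and the two products can be compared through the energy of the whole reaction. The reaction energy in electronic energy between the separate, relaxed molecules of the two sides at ωB97M-V/def2-TZVP//B3LYP-D3(BJ)/def2-SVP in the gas phase on the substituted carbon at sulfur path, -91.1 kcal/mol, and that on the substituted carbon at carbon path, -90.8 kcal/mol, are about the same. A last comparison returns to the barriers: the barrier in electronic energy above the separated molecules at B3LYP-D3(BJ)/def2-SVP in the gas phase on the substituted carbon at sulfur path, 8.1 kcal/mol, and that on the substituted carbon at carbon path, 7.6 kcal/mol, are about the same.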